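The groups on the reacting atoms can be read from the reaction as drawn, `COC(=O)CC[CH:6]=[O+:9][BH-:4](C)C>>COC(=O)CC[CH2:6][O:9][B:4](C)C`. As drawn, from left to right, this step is a hydride shift from boron to carbon in the Lewis adduct of a borane and a carbonyl compound. In the reactant, B4 carries two methyl groups, H4 and O9, which makes four bonds, and it bears the formal negative charge. O9 bears the formal positive charge and stands between B4 and C6, joined to C6 by a double bond and to B4 by a single bond. C6 is the carbonyl carbon of the chain: it carries one hydrogen of its own and a methylene group. A second methylene group stands next along the chain, and that one is attached to the carbonyl carbon of a methyl ester group. Two methylene groups thus separate the ester group from C6. None of the ester atoms carries a label, and the ester group is drawn the same on both sides of the arrow. The molecule is an open chain with no ring drawn, and it is neutral as a whole. H4 is the atom that changes partner. The B4-H4 bond breaks, and the new H4-C6 bond forms in the same step. C6-O9 drops to a single bond. B4-O9 is drawn as a single bond on both sides of the arrow. In the product, C6 bears two hydrogens, the former H4 among them, and O9 carries single bonds to C6 and B4 with no formal charge. B4 now has three bonds, to O9 and the two methyl groups, and it too has no formal charge. Barriers from the reactant at its lowest located minimum, in electronic energy, in the gas phase, on geometries optimised at B3LYP-D3(BJ)/def2-SVP. This step's barrier is 12.3 kcal/mol at M06-2X/def2-TZVP and 12.4 kcal/mol at ωB97M-V/def2-TZVP: it moves by +0.1 kcal/mol. Of its class 120 steps are computed alike: for them that move has a median of 0.0 kcal/mol, and eight of ten lie between -0.3 kcal/mol and +0.4 kcal/mol: this step lies inside that span. The class's median move, 0.0 kcal/mol, is small: what counts on a next step of this class computed alike is the allowance: the barrier at M06-2X/def2-TZVP with the median added came within 0.4 kcal/mol of the barrier at ωB97M-V/def2-TZVP in eight of ten or more of these steps. This step's own sum, 12.3 kcal/mol, misses its barrier at ωB97M-V/def2-TZVP by 0.1 kcal/mol: within the allowance; without the median added the miss is 0.1 kcal/mol; this step is one of the 120 steps counted.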